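In the step `[H]/[N:5]=[CH:8]/N=N\[C:2](=O)[NH2:4]>>O=[C:2]1N=N[CH:8]([NH2:4])[NH:5]1`, the bonds to be made are C8-N4 and N5-C2, and the bond to be broken is C2-N4. By its class are meant the steps of two public data sets, computed anew, that share its pattern of bonds formed, broken and changed in order between the same elements.

What is the starting molecule? It is an open chain with no ring. At one end stands an imine: N5 carries one hydrogen and is double-bonded to C8, which also carries one hydrogen. C8 is joined to an azo unit of two nitrogens, and the other nitrogen of that unit is joined to C2. C2 is a carbonyl carbon, and its third partner is the amino nitrogen N4, which carries two hydrogens. The azo unit therefore links an imine carbon on one side to a carbamoyl group on the other.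

Which atoms change partners? N4 is bonded to C2 in the reactant and to C8 in the product. N5 stays on C8 and takes C2 as a new partner, while C8-N5 drops to a single bond. C2 keeps its oxygen and its azo nitrogen. Every bond that changes joins two heavy atoms, and each hydrogen stays on the atom that carries it in the reactant. The two molecules are isomers.

What do the reacting atoms form on the way? At the saddle point, C2, N4, C8 and N5 form a ring of four atoms.

What is new in the product? The new bond N5-C2 closes a ring of five atoms: C2, N5, C8 and the two azo nitrogens. C8 now bears the amino group of N4 beside its hydrogen, and C2 is a ring carbonyl carbon.

On geometries from B3LYP-D3(BJ)/def2-SVP throughout: electronic energies in the gas phase, with barriers from the minimum at the reactant end of the path. Between B3LYP/def2-SVP and B3LYP-D3(BJ)/def2-SVP this step's barrier moves by -0.9 kcal/mol: from 51.5 kcal/mol to 50.6 kcal/mol. Eight of ten of the 101 steps of its class computed alike show a move between -1.7 kcal/mol and +0.2 kcal/mol, with a median of -0.6 kcal/mol: this step lies inside that span. The barrier at B3LYP/def2-SVP with the class's median added came within 1.1 kcal/mol of the barrier at B3LYP-D3(BJ)/def2-SVP in eight of ten or more of these steps: allow for as much on a next step of the class. For this step too the sum came within the allowance: 50.9 kcal/mol, 0.3 kcal/mol from its barrier at B3LYP-D3(BJ)/def2-SVP; with nothing added the two barriers lie 0.9 kcal/mol apart; this step is itself among the 101 steps counted.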